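The bonds to be made and broken are named by the atom labels of this reaction: `C=[CH:4][CH:6]=O.C/[CH:9]=[CH:2]\N>>C=[CH:4][CH:2](N)[CH:9](C)[CH:6]=O`. The bonds that change in this step: two carbon-carbon bonds form, a carbon-carbon bond breaks and a carbon-carbon double bond becomes a single bond; the members of its class, steps that start from two molecules, drawn from a public data set and recomputed here, share this pattern. The class takes in which changing bonds share an atom and leaves out all else in a structure; in size the members go up to 10 non-hydrogen atoms. The molecule `C=[CH:4][CH:6]=O` is propenal: C6 is its aldehyde carbon, double-bonded to oxygen and bearing one hydrogen, and C4 is the neighbouring alkene carbon, which bears one hydrogen and is double-bonded to a terminal methylene group. The partner `C/[CH:9]=[CH:2]\N` is a propene with an amino group: C2 bears that amino group and one hydrogen, C9 bears a methyl group and one hydrogen, and the amino and methyl groups stand cis across the C2-C9 double bond. C6-C4 is the single bond between the aldehyde carbon and the alkene carbon of propenal, and it breaks. C2-C4 forms, joining the amino-bearing carbon to the alkene carbon of propenal. C9-C6 forms, joining the methyl-bearing carbon to the aldehyde carbon. C2-C9 drops to a single bond. At the saddle point the reacting atoms C2, C4, C6 and C9 form a ring of four atoms. In the product `C=[CH:4][CH:2](N)[CH:9](C)[CH:6]=O`, C2 bears the amino group and a vinyl group, and C9 bears the methyl group and the aldehyde group. Both barriers count from the separated molecules, at B3LYP-D3(BJ)/def2-SVP in the gas phase, with geometries and harmonic frequencies of that level; in this class two molecules meet at the saddle point. To the electronic barrier is added the change in zero-point energy, the energy that a molecule's vibrations keep even at absolute zero. With zero-point energy the barrier of this step reads 48.6 kcal/mol, in electronic energy 47.4 kcal/mol: they differ by the correction, +1.2 kcal/mol. In the 186 steps counted for this class the median correction is +0.9 kcal/mol, four in five from +0.1 kcal/mol to +1.5 kcal/mol; this step's correction lies inside that range. Adding 0.9 kcal/mol to the electronic barrier of each of these steps gave the one with zero-point energy to within 0.8 kcal/mol in at least four cases in five: the margin to keep. Applied here the rule yields 48.3 kcal/mol, the calculation 48.6 kcal/mol; that leaves 0.3 kcal/mol, which is inside the margin.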